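Bonds to make and break in `Fc1ccc([C:4]#[N+:6][CH2-:9])cc1.C[N:3]=[CH2:2]>>C[N:3]1[CH2:9][N:6]=[C:4](c2ccc(F)cc2)[CH2:2]1`: C4-C2 and C9-N3 form, and none breaks outright.

The step drawn here, read from left to right, is a 1,3-dipolar cycloaddition of a nitrile ylide to an imine.

The ylide `[CH2-:9][N+:6]#[C:4]c1ccc(F)cc1` is a chain of three heavy atoms, C4, N6 and C9. C4 carries a phenyl ring with fluorine para to the point of attachment, and it is triply bonded to N6, which holds the formal positive charge. C9 is a methylene end with the formal negative charge, singly bonded to N6. The imine `[CH2:2]=[N:3]C` has a methylene carbon, C2, doubly bonded to N3, and N3 bears a methyl group. C2-N3 drops to a single bond. The ylide's triple bond is drawn as a double bond in the product. The new ring in `C[N:3]1[CH2:9][N:6]=[C:4](c2ccc(F)cc2)[CH2:2]1` has five atoms and closes through the two new bonds. C4 now bears the fluorophenyl group, C2 and a double bond to N6, N3 now has three single bonds, and the formal charges are gone.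

Measured from the separated molecules, the two barriers share one level, B3LYP-D3(BJ)/def2-SVP in the gas phase, which also gave geometries and harmonic frequencies; in this class two molecules meet at the saddle point. A barrier with zero-point energy is the electronic barrier plus the change in the energy that vibrations retain at absolute zero. +1.5 kcal/mol: that is the correction of this step, whose barrier is 2.5 kcal/mol in electronic energy and 4.0 kcal/mol with zero-point energy. The class is counted over 30 steps: their median correction is +1.7 kcal/mol, and four in five of them fall between +1.3 kcal/mol and +2.0 kcal/mol; the step told here lies inside that range. A margin of 0.4 kcal/mol around the electronic barrier plus 1.7 kcal/mol took in at least four in five of these steps: keep it for a further step. 2.5 kcal/mol plus 1.7 kcal/mol makes 4.2 kcal/mol; computed: 4.0 kcal/mol; the gap, 0.2 kcal/mol, lies inside the margin.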